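Question: for the cycloaddition `C[Si](C)(C)[C:9]([CH:3]=[CH2:2])=[CH2:1].N#C[C:6]#[C:7]C#N>>C[Si](C)(C)[C:9]1=[CH:3][CH2:2][C:6](C#N)=[C:7](C#N)[CH2:1]1`, how high is the barrier, and how does that number depend on the level at which the energy is evaluated?

Two bonds have to be made: C2-C6 forms and C1-C7 forms. They join the two methylene ends of the diene `[CH2:2]=[CH:3][C:9](=[CH2:1])[Si](C)(C)C` to the two central carbons of the alkyne `N#C[C:6]#[C:7]C#N`, each of which carries a cyano group. Inside the diene, C2-C3 drops to a single bond, and so does C9-C1. Between them, C3-C9 rises to a double bond. In the alkyne, the triple bond C6-C7 is drawn as a double bond in the product. The trimethylsilyl group stays on C9 throughout and takes no part in the bond changes. The product `C[Si](C)(C)[C:9]1=[CH:3][CH2:2][C:6](C#N)=[C:7](C#N)[CH2:1]1` is a cyclohexadiene with its two cyano groups on neighbouring ring carbons. At the saddle point the reacting atoms form a ring of six atoms: C1, C9, C3, C2, C6 and C7.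

The saddle point and the minima on both sides of it were optimised at B3LYP-D3(BJ)/def2-SVP; every other level below is a single point on those structures. What does the climb from the two molecules to the saddle point cost at the geometry's own level? What do the other levels make of it, and which way does each differ? On the convention for the energies: barriers are counted from the separated molecules; unless something else is named they are given in electronic energy, in the gas phase, at B3LYP-D3(BJ)/def2-SVP.

At the geometry's own level the calculation finds an 8.5 kcal/mol barrier in electronic energy above the separated molecules at B3LYP-D3(BJ)/def2-SVP in the gas phase. The other side of the step is described by a reaction energy in electronic energy between the separate, relaxed molecules of the two sides at B3LYP-D3(BJ)/def2-SVP in the gas phase that comes to -69.7 kcal/mol.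

Start with the level whose name differs only by the missing dispersion term. It yields a 17.7 kcal/mol barrier in electronic energy above the separated molecules at B3LYP/def2-SVP//B3LYP-D3(BJ)/def2-SVP in the gas phase. Set against B3LYP-D3(BJ)/def2-SVP, B3LYP/def2-SVP//B3LYP-D3(BJ)/def2-SVP raises the barrier, counted from the separated molecules, by 9.2 kcal/mol, both in electronic energy in the gas phase.

Next, keep the basis set and change the functional. The result is a 12.4 kcal/mol barrier in electronic energy above the separated molecules at ωB97X-D/def2-SVP//B3LYP-D3(BJ)/def2-SVP in the gas phase. Set against B3LYP-D3(BJ)/def2-SVP, ωB97X-D/def2-SVP//B3LYP-D3(BJ)/def2-SVP raises the barrier, counted from the separated molecules, by 3.9 kcal/mol, both in electronic energy in the gas phase.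

Then return to the original functional and exchange the basis set. This single point comes out as a 10.0 kcal/mol barrier in electronic energy above the separated molecules at B3LYP-D3(BJ)/def2-TZVP//B3LYP-D3(BJ)/def2-SVP in the gas phase. Set against B3LYP-D3(BJ)/def2-SVP, B3LYP-D3(BJ)/def2-TZVP//B3LYP-D3(BJ)/def2-SVP raises the barrier, counted from the separated molecules, by 1.6 kcal/mol, both in electronic energy in the gas phase.

Finally, change functional and basis set alike. Computed this way, the step has a 7.8 kcal/mol barrier in electronic energy above the separated molecules at PBE0-D3(BJ)/def2-TZVP//B3LYP-D3(BJ)/def2-SVP in the gas phase. Set against B3LYP-D3(BJ)/def2-SVP, PBE0-D3(BJ)/def2-TZVP//B3LYP-D3(BJ)/def2-SVP moves the barrier, counted from the separated molecules, by 0.6 kcal/mol, which counts as about the same, both in electronic energy in the gas phase.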